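I begin at the reactant end of the path, with the two partners as drawn on the left. The reaction as drawn: `Clc1ccc([CH:9]=[N+:3]=[N-:6])cc1.C[C:8]#[C:7]C(F)F>>C[C:8]1=[C:7](C(F)F)[N:6]=[N:3][C@H:9]1c1ccc(Cl)cc1`. The step drawn here, read from left to right, is a 1,3-dipolar cycloaddition of a diazo compound to an alkyne.

I read the left side now. In the diazo compound, C9 carries one hydrogen and a benzene ring, and that ring bears a chlorine at the position opposite its link to C9. C9 is double-bonded to N3, and N3 is double-bonded to N6. N3 has the formal plus charge. N6 has the formal minus charge. In the alkyne, C8 and C7 share a triple bond. C8 carries a methyl group. C7 carries a difluoromethyl group.

Now the right side. The product holds a ring of five atoms. I walk round it: C9, C8, C7, N6, N3, and back to C9. Two bonds form: C9-C8 and N6-C7. So the methyl-bearing carbon goes to C9, and the carbon with the difluoromethyl group goes to N6. C9-N3 is double on the left and single on the right. C8-C7 is triple on the left and double on the right. Both formal charges are gone on the right. Every atom of both partners stands in the product.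

That is what the drawing gives me. The path has to give me the rest: the place of the transition state, the height of the climb, and the energy of the whole step. I fix the conventions now. Unless something else is named, an energy here is an electronic energy at B3LYP-D3(BJ)/def2-SVP in the gas phase and a barrier is counted from the complex of the two partners. The bond orders are of Wiberg's kind, in the IAO basis and the charges are IAO charges.

On the computed path I watch C9 with C8 and N6 with C7. At 24% of the stretch of the path in which the bonds change, the electronic energy at B3LYP-D3(BJ)/def2-SVP in the gas phase is 19.3 kcal/mol above the complex of the two partners, with C9-C8 at 2.38 Å (bond order 0.19), N6-C7 at 2.35 Å (0.17).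

Where does the transition state lie? The transition state lies at 33% of the stretch of the path in which the bonds change.

How high is it? The climb comes out as a barrier of 20.4 kcal/mol in electronic energy above the complex of the two partners at B3LYP-D3(BJ)/def2-SVP in the gas phase. Beside it stands a barrier of 21.0 kcal/mol in electronic energy above the complex of the two partners at ωB97M-V/def2-TZVP//B3LYP-D3(BJ)/def2-SVP in the gas phase.

Is this transition state early or late? At the transition state the two forming bonds stand, on average, at 27% of their change in bond order; under 40% counts as early and over 60% as late, so it is early; the per cent of the stretch measures something else, the place on the way. Along the path the bonds change in one stage.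

Back to the computed path, and to C9 with C8 and N6 with C7. At 77% of the stretch of the path in which the bonds change, the electronic energy at B3LYP-D3(BJ)/def2-SVP in the gas phase is 8.7 kcal/mol below the complex of the two partners, with C9-C8 at 1.71 Å (bond order 0.86), N6-C7 at 1.80 Å (0.79). From the point at 77% of that stretch the energy has 33.4 kcal/mol yet to fall to the minimum at the product end of the path. The calculation finds a -42.1 kcal/mol reaction energy in electronic energy between the minima at the two ends of the path at B3LYP-D3(BJ)/def2-SVP in the gas phase.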